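Reading the groups off `CC[C:6](=[CH2:9])[CH2:4][S@+:7](C)[CH2-:2]>>CC[C:6]([CH2:9][CH2:2][S:7]C)=[CH2:4]`: C6 carries an ethyl group, S7 carries a methyl group, and C2, C4 and C9 are methylene carbons. The step drawn here, read from left to right, is a [2,3]-sigmatropic rearrangement of an allylic sulfonium or ammonium ylide.

The reactant is `[CH2:9]=[C:6](CC)[CH2:4][S@@+:7]([CH2-:2])C`. S7 bears the formal positive charge and three carbons: the methyl carbon, C4 and C2. C2 bears the formal negative charge and is directly bonded to S7. C4 links S7 to C6, and C6 holds a double bond to C9, the terminal methylene of the alkene. Along that chain C9 stands three bonds away from S7, with C4 and C6 between them, and C2 sits at the other end, on the sulfur.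

The reacting atoms are C2, S7, C4, C6 and C9, and at the saddle point they form a ring of five atoms. C9-C2 forms, a new carbon-carbon bond between two methylene carbons. C4-S7 breaks, so C4 no longer bears sulfur. C6-C4 rises to a double bond, and C9-C6 drops to a single bond. S7 and C2 remain joined by a line drawn single on both sides.

The product, `[CH2:4]=[C:6](CC)[CH2:9][CH2:2][S:7]C`, is a neutral thioether with both formal charges gone. S7 bears C2 and its methyl group, a two-carbon chain of C9 and C2 now joins C6 to sulfur, and C4 is the terminal methylene of the new alkene, with the ethyl group still on C6.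

Gas phase, electronic energies, barriers from the reactant at its lowest located minimum; the geometries come from B3LYP-D3(BJ)/def2-SVP. 2.2 kcal/mol at B3LYP-D3(BJ)/def2-SVP, 4.0 kcal/mol at B3LYP-D3(BJ)/def2-TZVP: this step's barrier moves by +1.8 kcal/mol between the two. The 31 steps of its class computed alike show +1.7 kcal/mol in the median for that change, eight of ten between -0.1 kcal/mol and +2.3 kcal/mol: this step lies inside that span. Add the class's median to a barrier at B3LYP-D3(BJ)/def2-SVP: in eight of ten or more of these steps the sum lay within 1.8 kcal/mol of the barrier at B3LYP-D3(BJ)/def2-TZVP; on a next step of the class allow for as much. On this step itself 2.2 kcal/mol with the median added gives 3.9 kcal/mol, 0.1 kcal/mol from the 4.0 kcal/mol at B3LYP-D3(BJ)/def2-TZVP: within that allowance; taken as it is, the barrier at B3LYP-D3(BJ)/def2-SVP misses that at B3LYP-D3(BJ)/def2-TZVP by 1.8 kcal/mol; this step is itself among the 31 steps counted.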